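`CS[C:6](=[S:9])[O:4][C@@H:7](CC(C)C)[CH3:5]`

The forecaster thought of S9 as an internal base on seeing `CS[C:6](=[S:9])[O:4][C@@H:7](CC(C)C)[CH3:5]>>CS[C:6]([SH:9])=[O:4].CC(C)C[CH:7]=[CH2:5]`. The step drawn here, read from left to right, is a Chugaev elimination.

What do the structures fix? C7 carries O4 and a branched chain, and C5 is a methyl carbon bearing H5. H5-S9 forms, while H5-C5 and C7-O4 break. C5-C7 rises to a double bond, O4-C6 rises to a double bond, and C6-S9 drops to a single bond. At the transition state the reacting atoms C7, O4, C6, S9, H5 and C5 form a ring of six atoms.

How long should the changing bonds be at that point? The forecaster reasoned that S9 would be a soft, fairly weak base. It concluded that C7-O4 should already be long there, and that the new bond from H5 to S9 should still be stretched.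

Where along the path should the transition state lie? The forecaster argued that the new carbonyl would be offset by the lost carbon-oxygen bond and the weak alkene. It inferred that the overall change would be close to thermoneutral or mildly uphill, so the transition state should be central.

How high should the barrier be? Abstraction from a methyl carbon should leave a monosubstituted double bond, and that should push the barrier up. The forecaster thought the secondary carbon C7 would help the carbon-oxygen bond to loosen. It judged the barrier from this cyclic six-centre arrangement.

Now the saddle point itself. The calculation locates it with a single imaginary frequency of 435i cm-1.

What happens to the bond to oxygen? The optimised structures have C7-O4 at 1.46 Å at the reactant end of the path and C7-O4 at 2.18 Å at the transition state. The forecast of 2.05 Å for C7-O4 is 0.13 Å shorter than the calculated value and counts as a hit.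

And the hydrogen in transit? On the carbon side, the computed path has H5-C5 at 1.10 Å at the reactant end of the path and H5-C5 at 1.25 Å at the transition state. The sulfur side shows H5-S9 at 1.36 Å at the product end of the path and H5-S9 at 1.81 Å at the transition state. The forecast of 1.70 Å for H5-S9 is 0.11 Å shorter than the calculated value.

How much of each change has happened at the saddle point? Bond orders are Wiberg bond orders in the IAO basis and charges are IAO charges, at B3LYP-D3(BJ)/def2-SVP. The optimised saddle point has H5-S9 with a bond order of 0.33 at the transition state, H5-C5 with a bond order of 0.58 and C7-O4 with a bond order of 0.23. Around the rest of the ring stand C5-C7 with a bond order of 1.35, O4-C6 with a bond order of 1.56 and C6-S9 with a bond order of 1.26. H5-S9 has covered 34% of the way to its product bond order, while H5-C5 has covered 40% of the way to its product bond order. C7-O4 has covered 73% of the way to its product bond order. On average the three forming and breaking bonds stand at 49% of their change in bond order. The blind forecast that the transition state would be central holds: this is a central transition state.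

In what sequence do the bonds move? Along the path the bonds change in one stage. Within that stage, along the path C7-O4 changes before H5-S9, and along the path C7-O4 changes before H5-C5. On the hydrogen's two bonds, along the path H5-C5 and H5-S9 change together.

The height of the climb remains. What follows is electronic energy at ωB97M-V/def2-TZVP on geometries from B3LYP-D3(BJ)/def2-SVP in the gas phase wherever nothing else is named, with each barrier counted from the reactant at its lowest located minimum. For this step the calculation gives a barrier in electronic energy above the reactant at its lowest located minimum at ωB97M-V/def2-TZVP//B3LYP-D3(BJ)/def2-SVP in the gas phase that comes to 43.0 kcal/mol. The blind forecast of 38.0 kcal/mol for the barrier in electronic energy above the reactant at its lowest located minimum at ωB97M-V/def2-TZVP//B3LYP-D3(BJ)/def2-SVP in the gas phase lies 5.0 kcal/mol under the calculated value.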